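Bonds to track in `[CH:5]#[N+:2][NH-:6].C[Si](C)(C)[C:3](C)=[CH2:7]>>C[Si](C)(C)[C@@:3]1(C)[NH:6][N:2]=[CH:5][CH2:7]1`: C5-C7 and N6-C3 are the two new ones, C5-N2 drops to a double bond, and C7-C3 drops to a single bond. The step drawn here, read from left to right, is a 1,3-dipolar cycloaddition of a nitrile imine to an alkene.

Note to self on who is who. The nitrile imine is `[CH:5]#[N+:2][NH-:6]`, a chain of three atoms running C5, N2, N6. C5 is the carbon end: it carries one hydrogen and is triply bonded to N2. N2 stands in the middle, carries the formal positive charge and has no hydrogen. N6 is the nitrogen end, with one hydrogen and the formal negative charge. The chain bears hydrogens and no other groups, and the two formal charges cancel over the molecule.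

The alkene is `C[Si](C)(C)[C:3](C)=[CH2:7]`. Its double bond runs between C3 and C7. C7 is a plain methylene end. C3 is the substituted end: it bears a methyl group and a trimethylsilyl group, with the silicon attached directly to C3. Both substituents of the alkene stand on this one carbon, and C7 has hydrogens alone.

Now the pairing, read across the arrow by the labels. The carbon end C5 joins the methylene end C7. The nitrogen end N6 joins C3, the carbon with the methyl and trimethylsilyl groups. Each end of the chain thus gets one new bond to the alkene, and the two molecules are linked at two points.

The product is `C[C@@:3]1([Si](C)(C)C)[CH2:7][CH:5]=[N:2][NH:6]1`, a five-membered ring whose atoms run C3, N6, N2, C5, C7. C5 keeps its hydrogen and now has its double bond to N2 inside the ring. N6 keeps its hydrogen and sits between N2 and C3. C7 is a ring methylene between C5 and C3. C3 has four different neighbours, namely the silicon, the methyl carbon, N6 and C7, and it is a stereocentre, drawn with one configuration. The formal charges are gone from the product. N2-N6 is drawn as a single line on both sides of the arrow.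

At the saddle point the reacting atoms C5, N2, N6, C3 and C7 form a ring of five atoms.

Counted from the complex of the two partners, the energies are electronic, at B3LYP-D3(BJ)/def2-SVP in the gas phase; how far a bond has come is measured by the share made of its change in Wiberg bond order from end to end of the path. The step has a barrier of 9.1 kcal/mol and a reaction energy of -54.5 kcal/mol. The saddle point has C5-C7 at 2.28 Å (bond order 0.27) and N6-C3 at 2.56 Å (bond order 0.18). On the mean the two forming bonds have come 22% of their way at the saddle point; the 273 steps of its class computed alike show a median of 23%, eight of ten between 19% and 26%: this step lies inside that span. These steps split at their median reaction energy, -56.0 kcal/mol: the more downhill half has its saddle points at a median of 22%, the other half at 25%: in this class the bonds have come less far at the saddle points of the more downhill steps; this step is of the less downhill half. Three classes computed alike, in the order of their median reaction energies, each with that median and with the median of how far the bonds have come at its saddle points: this step's class, 273 steps: -56.0 kcal/mol, 23%; a [3,3]-sigmatropic rearrangement of an allylic imidate to an amide (the Overman type), 90 steps: -19.1 kcal/mol, 45%; a 1,3-shift of a silyl group from nitrogen to oxygen, 46 steps: +9.2 kcal/mol, 51%. Within 4 points of the median of this step's class: there lie eight of ten or more of its steps, and so much a next step of the class has to allow for; less far the more downhill that next step is.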